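The bonds to be made and broken are those of the labelled reaction `CC(=O)/[CH:4]=[CH:7]/[CH:5]=[CH2:9].C[N:2]=[O:6]>>CC(=O)[C@H:4]1[CH:7]=[CH:5][CH2:9][N:2](C)[O:6]1`. The step drawn here, read from left to right, is a hetero-Diels-Alder reaction of a diene with a heterodienophile. Two new bonds appear: C9-N2 forms between the methylene end of the diene and the nitrogen, and C4-O6 forms between the other diene end, which carries the acetyl group, and the oxygen. No bond breaks outright in this step. The remaining changes are changes of order: C7-C4 drops to a single bond, C9-C5 drops to a single bond, N2-O6 drops to a single bond, and C5-C7 rises to a double bond. In the diene, `[CH2:9]=[CH:5]/[CH:7]=[CH:4]/C(C)=O`, the four carbons run C4, C7, C5, C9 along an open chain. C4 and C7 share a double bond, drawn trans, as do C5 and C9, and a single bond links C7 to C5. C4 bears the acetyl group and one hydrogen, C7 and C5 bear one hydrogen each, and C9 bears two hydrogens. The heterodienophile, `C[N:2]=[O:6]`, is nitrosomethane: N2 bears a methyl group and a double bond to O6, and O6 bears nothing else. The product, `CC(=O)[C@H:4]1[CH:7]=[CH:5][CH2:9][N:2](C)[O:6]1`, holds a new six-membered ring in which N2 and O6 stand next to each other. N2 now bears the methyl group, O6 and C9, and C4 is a stereocentre bearing the acetyl group, O6, C7 and a hydrogen. At the saddle point the reacting atoms form a ring of six atoms; this transition state is endo, with the diene s-cis. Electronic energies in the gas phase, barriers from the separated molecules; both levels on geometries from B3LYP-D3(BJ)/def2-SVP. At M06-2X/def2-TZVP this step's barrier is 10.5 kcal/mol, at ωB97M-V/def2-TZVP 11.8 kcal/mol: a move by +1.3 kcal/mol. Over 638 steps of the class, computed alike, that change has a median of -0.2 kcal/mol; its middle eight tenths run from -1.2 kcal/mol to +0.8 kcal/mol: this step lies over the upper end of that span. The class's median move, -0.2 kcal/mol, is small: what counts on a next step of this class computed alike is the allowance: the barrier at M06-2X/def2-TZVP with the median added came within 1.0 kcal/mol of the barrier at ωB97M-V/def2-TZVP in eight of ten or more of these steps. This step's own sum, 10.3 kcal/mol, misses its barrier at ωB97M-V/def2-TZVP by 1.5 kcal/mol: more than the allowance.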